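Which groups sit on the atoms that change in `CS[C:6](=[S:1])[O:7][C:9]1([CH:8]2CCC2)CCC1>>CS[C:6]([SH:1])=[O:7].C1C[C:9](=[C:8]2CCC2)C1`? C9 belongs to a four-membered ring and carries O7, and O7 leads on to C6, which bears S1 and a methylthio group. C8, the neighbour of C9, belongs to a second four-membered ring and carries H8. What must change can be read from the two sides. The H8-C8 bond breaks, the H8-S1 bond forms and the C9-O7 bond breaks. C8-C9 rises to a double bond, O7-C6 rises to a double bond and C6-S1 drops to a single bond. At the transition state the reacting atoms form a ring of six atoms. As drawn, from left to right, this step is a Chugaev elimination.

How hard should that be? The forecaster argued that the tertiary C9 should weaken the carbon-oxygen bond and that the tetrasubstituted new double bond should help. It judged that trigonal carbons in two four-membered rings would offset some of that benefit. It concluded that the tertiary centre should outweigh that cost at the barrier. For the whole step, the forecaster reasoned that exchanging the carbon-sulfur double bond for a carbon-oxygen double bond should bring a large gain. Against that it expected a cost from the two rings of the alkene and from trading a strong carbon-oxygen single bond for a weaker bond from S1 to H8. It concluded that the step should release energy on balance.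

What has to be fixed before any number means anything? Here is the convention: unless the sentence names something else, read every energy as electronic energy at ωB97M-V/def2-TZVP on geometries from B3LYP-D3(BJ)/def2-SVP in the gas phase and every barrier as measured from the reactant at its lowest located minimum. How high is the saddle point, then? The calculation arrives at a 37.9 kcal/mol barrier at ωB97M-V/def2-TZVP//B3LYP-D3(BJ)/def2-SVP in the gas phase, in electronic energy, above the reactant at its lowest located minimum. The blind forecast of 30.0 kcal/mol for the barrier in electronic energy above the reactant at its lowest located minimum at ωB97M-V/def2-TZVP//B3LYP-D3(BJ)/def2-SVP in the gas phase turned out 7.9 kcal/mol too low.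

How much hangs on the method? Level after level on the same structures (the saddle point and the minima on both sides, from B3LYP-D3(BJ)/def2-SVP), the barrier in electronic energy above the reactant at its lowest located minimum in the gas phase reads 31.6 kcal/mol at B3LYP-D3(BJ)/def2-SVP, 39.1 kcal/mol at M06-2X/6-311+G(d,p), 41.7 kcal/mol at M06-2X/6-31G(d), 40.5 kcal/mol at M06-2X/def2-TZVP and 37.9 kcal/mol at ωB97M-V/def2-TZVP. What is each move away from the geometry's own method worth? Going from B3LYP-D3(BJ)/def2-SVP to M06-2X/6-31G(d)//B3LYP-D3(BJ)/def2-SVP, in electronic energy in the gas phase, raises the barrier, counted from the reactant at its lowest located minimum, by 10.1 kcal/mol. With a second basis set, going from B3LYP-D3(BJ)/def2-SVP to M06-2X/6-311+G(d,p)//B3LYP-D3(BJ)/def2-SVP, in electronic energy in the gas phase, raises the barrier, counted from the reactant at its lowest located minimum, by 7.5 kcal/mol. With a third, going from B3LYP-D3(BJ)/def2-SVP to M06-2X/def2-TZVP//B3LYP-D3(BJ)/def2-SVP, in electronic energy in the gas phase, raises the barrier, counted from the reactant at its lowest located minimum, by 8.9 kcal/mol.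

Where does the step lead? The path has a reaction energy of 10.1 kcal/mol at ωB97M-V/def2-TZVP//B3LYP-D3(BJ)/def2-SVP in the gas phase, in electronic energy, between the minima at the two ends of the path. It also shows a reaction energy of 7.2 kcal/mol at B3LYP-D3(BJ)/def2-SVP in the gas phase, in electronic energy, between the minima at the two ends of the path. The separated products give a reaction energy of 16.1 kcal/mol at ωB97M-V/def2-TZVP//B3LYP-D3(BJ)/def2-SVP in the gas phase, in electronic energy, between the separate, relaxed molecules of the two sides. The blind forecast of -8.0 kcal/mol for the reaction energy in electronic energy between the separate, relaxed molecules of the two sides at ωB97M-V/def2-TZVP//B3LYP-D3(BJ)/def2-SVP in the gas phase turned out 24.1 kcal/mol too low.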